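In `C[Si](C)(C)OC[C:4]#[CH:8]`, C4 carries a methylene group, which leads through an unlabelled ether oxygen to a silicon atom bearing three methyl groups. C8, the other carbon of the triple bond, carries hydrogen. In `[N-:3]=[N+:9]=[O:1]`, N9 stands in the middle with a formal positive charge, flanked by the terminal N3 with a formal negative charge and by the terminal O1. The reaction as drawn is `[N-:3]=[N+:9]=[O:1].C[Si](C)(C)OC[C:4]#[CH:8]>>C[Si](C)(C)OC[c:4]1[o:1][n:9][n:3][cH:8]1`. The step drawn here, read from left to right, is a 1,3-dipolar cycloaddition of nitrous oxide to an alkyne. Two bonds form, O1-C4 and N3-C8. The product `C[Si](C)(C)OC[c:4]1[o:1][n:9][n:3][cH:8]1` holds a ring of five atoms. Around this ring run C4, O1, N9, N3 and C8, and the ring closes through the bond between C8 and C4. As drawn, C4 keeps its methylene group and now binds O1, whereas C8 keeps its hydrogen and now binds N3. N9 gains no new partner: it stays between O1 and N3. The chain with the silicon atom stands outside the ring and takes no part in the bonds that are drawn as new.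

In what follows, unless something else is named, an energy here is an electronic energy at B3LYP-D3(BJ)/def2-SVP in the gas phase and a barrier is counted from the complex of the two partners. Bond orders are Wiberg bond orders in the IAO basis and charges are IAO charges. The atoms to watch along the path are O1 and C4 on one side, N3 and C8 on the other. At 2% of the stretch of the path in which the bonds change, the electronic energy at B3LYP-D3(BJ)/def2-SVP in the gas phase is 15.9 kcal/mol above the complex of the two partners, with O1-C4 at 2.43 Å (bond order 0.06), N3-C8 at 2.38 Å (0.08).

Where does the transition state lie? The transition state lies at 32% of the stretch of the path in which the bonds change. What separates O1 from C4 and N3 from C8 at that point? At 32% of the stretch of the path in which the bonds change, the electronic energy at B3LYP-D3(BJ)/def2-SVP in the gas phase is 25.6 kcal/mol above the complex of the two partners, with O1-C4 at 2.16 Å (bond order 0.27), N3-C8 at 2.01 Å (0.39). How high is the climb to this saddle point? The climb comes out as a barrier that comes to 25.6 kcal/mol above the complex of the two partners, in electronic energy at B3LYP-D3(BJ)/def2-SVP in the gas phase. Beside it stands a barrier that comes to 30.1 kcal/mol above the complex of the two partners, in electronic energy at ωB97M-V/def2-TZVP//B3LYP-D3(BJ)/def2-SVP in the gas phase. How far have the two forming bonds come at this saddle point? At the transition state the two forming bonds stand, on average, at 27% of their change in bond order; under 40% counts as early and over 60% as late, so it is early; the per cent of the stretch measures something else, the place on the way. Along the path the bonds change in one stage.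

What do O1-C4 and N3-C8 look like toward the close of the stretch? At 98% of the stretch of the path in which the bonds change, the electronic energy at B3LYP-D3(BJ)/def2-SVP in the gas phase is 33.3 kcal/mol below the complex of the two partners, with O1-C4 at 1.42 Å (bond order 1.08), N3-C8 at 1.40 Å (1.21). At 98% of that stretch the path is not yet at its end: the energy there lies 10.0 kcal/mol above the minimum at the product end of the path. The calculation gives a reaction energy that comes to -43.3 kcal/mol between the minima at the two ends of the path, in electronic energy at B3LYP-D3(BJ)/def2-SVP in the gas phase.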